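`[CH:1]#[N+:9][CH2-:2].CC(=O)OC[C:5]#[C:6]C>>CC(=O)OC[C:5]1=[C:6](C)[CH2:2][N:9]=[CH:1]1`

`C[C:1]#[N+:9][CH2-:2].CC(=O)OC[C:5]#[C:6]C>>CC(=O)OC[C:5]1=[C:6](C)[CH2:2][N:9]=[C:1]1C`

The two reactions shown share their class: either one, taken from left to right as drawn, is a 1,3-dipolar cycloaddition of a nitrile ylide to an alkyne.

The single change between the two reactions is at C1: the hydrogen member carries a hydrogen atom there, the methyl member a methyl group. On the left-hand side of each reaction stand two separate molecules. One is the nitrile ylide, a chain of C1, N9 and C2, with a triple bond from C1 to N9, a positive formal charge on N9 and a negative one on the methylene carbon C2. The other is the alkyne, whose triple bond joins C5 and C6; C5 bears an acetoxymethyl group, C6 a methyl group. The right-hand side of each reaction is one molecule with a five-membered ring of four carbons and one nitrogen. Two bonds form, C1-C5 and C2-C6, and no bond breaks. C5-C6 is a double bond on the right-hand side, and so is the carbon-nitrogen bond from C1 to N9; the formal charges are gone. The changed group sits directly on C1, an atom with a new bond: on the left-hand side on the ylide's terminal carbon, on the right-hand side on the ring carbon between C5 and N9.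

What is compared throughout is the electronic reaction energy at B3LYP-D3(BJ)/def2-SVP; a difference of 1.0 kcal/mol or less is too close to call; above that, the lower reaction energy is the more negative or less positive one; in the solvent model no structure is relaxed again: reactants and products stand as optimised in the gas phase; for both members the reaction energy is taken between the separate, relaxed molecules of the two sides, right-hand side less left-hand side. The hydrogen member's reaction energy in the gas phase amounts to -93.5 kcal/mol, the methyl member's to -95.4 kcal/mol: a difference of 1.9 kcal/mol, and the methyl member lies lower. In a conductor-like polarizable continuum model of acetonitrile, -91.9 kcal/mol is computed as the reaction energy of the hydrogen member, -94.2 kcal/mol as that of the methyl member, so that the methyl member lies 2.3 kcal/mol lower. Subtracting the hydrogen member's reaction energy from the methyl member's gives the energy of a formal exchange: the methyl member's reaction forwards, the hydrogen member's backwards. On going from the gas phase to the conductor-like model of acetonitrile the reaction energy of the hydrogen member shifts by +1.6 kcal/mol, the one of the methyl member by +1.2 kcal/mol; the difference reads -1.9 kcal/mol in the gas phase and -2.3 kcal/mol in the conductor-like model of acetonitrile and so changes by 0.4 kcal/mol. The count for this class covers 175 pairs built from 187 reactions: signs aside, the median is 1.0 kcal/mol for a reaction energy's shift and 0.3 kcal/mol for a difference's change, and 0.6 kcal/mol bounds the change in eight pairs out of ten; a lower member is named in the gas phase in 99 pairs; in the conductor-like model of acetonitrile that member stays lower in 87, gives way in none, and the call is too close in 12; this pair is part of that count. If the pair is a new one of this class, no correction is applied: the difference in the gas phase is taken over in the conductor-like model of acetonitrile, and eight times out of ten that misses by 0.6 kcal/mol or less; in 87 of the 99 ranked pairs the lower member stays the same; one reaction energy alone shifts by 1.0 kcal/mol in the median, at least double the 0.3 kcal/mol of a difference; the accuracy of the continuum model is not what these counts test. This pair's own difference changes by 0.4 kcal/mol between the two settings, within the rule's 0.6 kcal/mol; and the methyl member keeps the lower reaction energy from the gas phase to the conductor-like model of acetonitrile.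

How often such an estimate holds was counted on some computed cases of the class; for further cases it may hold less often.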